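Look at the groups in `C[Si](C)(C)O[C:2]1=[CH:9][C:3](=O)[C@@H:7]1C>>C[Si](C)(C)O/[C:2](=[CH:7]/C)[CH:9]=[C:3]=O` before anything else: a trimethylsilyloxy group sits on C2, a methyl group and a hydrogen sit on C7, and C9 carries a single hydrogen. The starting molecule is a four-membered carbon ring holding a ketone and one carbon-carbon double bond. Within that ring C2 is double-bonded to C9, C3 is the carbonyl carbon, and C7 is the saturated stereocentre, bonded to both C2 and C3. The oxygen of the silyl ether stands on the ring carbon on one side of C7, and the carbonyl stands on the other side. The ring comes apart at one place: C3-C7 breaks, and the molecule opens to a chain. C9-C2 drops to a single bond. C2-C7 rises to a double bond, and C7 now has a double bond to C2 where it had two ring bonds. C3-C9 rises to a double bond, and C3 now bears two double bonds, one to C9 and one to its oxygen.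

We have computed 40 reactions of this reaction's class ourselves and counted them into a card (the numbers of one class's reactions, counted together); as drawn, each of them is an electrocyclic ring opening of a cyclobutenone to a vinylketene; without exception they start from a 4-methylcyclobutenone with a group at position 3; for each the path counted is the one that forms the new stereogenic double bond in the (E) form. Measured from the minimum at the reactant end of the path, every barrier here is an electronic energy at ωB97M-V/def2-TZVP//B3LYP-D3(BJ)/def2-SVP in the gas phase. On the card the middle eight tenths of the barriers run from 28.8 kcal/mol to 32.1 kcal/mol, around a median of 31.4 kcal/mol. The card checks itself: one member is left out and estimated by the median of the rest, and so each in turn; the mean miss is 1.0 kcal/mol, and for 78% of the members the estimate comes within two kcal/mol. Made without this reaction, the estimate is 31.4 kcal/mol. Computed, this reaction's barrier comes to 30.6 kcal/mol. That lies inside the span of the card's middle eight tenths. At 0.8 kcal/mol too high, the estimate's miss is about as large as the card's mean error of 1.0 kcal/mol. At the saddle point, the card has C3-C7 between 2.09 Å and 2.14 Å in eight of ten reactions and estimates 2.11 Å; calculated: 2.14 Å.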